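I start with what is drawn. The ethoxy member is `C=CC[C@H](C=C)OCC` and the phenoxy member is `C=CC[C@@H](C=C)Oc1ccccc1`. I write out the step once, for the ethoxy member: `CCO[C@H:1]([CH2:8][CH:7]=[CH2:3])[CH:2]=[CH2:4]>>CCO/[CH:1]=[CH:2]\[CH2:4][CH2:3][CH:7]=[CH2:8]`. I fix the changes now. C3-C4 forms and C8-C1 breaks. C1-C2 rises to a double bond and C7-C8 rises to a double bond. C3-C7 drops to a single bond and C2-C4 drops to a single bond. Next I locate the change. The oxygen sits directly on C1, and C1 is an atom that loses a bond. That oxygen carries an ethyl group in one member and a phenyl group in the other. Everything else in the two molecules is identical. C3 and C4, the atoms of the new bond, carry hydrogen alone. C4 stands two bonds away from C1, across C2.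

I have four questions. What does the swap do to the barrier? Does the breaking bond on the substituted carbon stand at another stage in the two members? Does the forming bond at the far end of the chain respond? Does the step end at another place?

The barrier comes first, and it needs an energy scale. Unless something else is named, an energy here is an electronic energy at ωB97M-V/def2-TZVP on geometries from B3LYP-D3(BJ)/def2-SVP in the gas phase, and a barrier is counted from the reactant at its lowest located minimum. For this pair, going from the phenoxy member to the ethoxy member raises the barrier in electronic energy above the reactant at its lowest located minimum at ωB97M-V/def2-TZVP//B3LYP-D3(BJ)/def2-SVP in the gas phase by 1.1 kcal/mol, from 38.4 kcal/mol to 39.5 kcal/mol.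

Now I look at each transition state. In the ethoxy member the reacting atoms form a chair ring of six atoms, and in the phenoxy member they form a chair ring of six atoms too. I take C8-C1 now, the bond at the group, and then C3-C4. I also want the charges at their ends and the evenness of the bond changes. Charges are IAO charges and bond orders are Wiberg bond orders in the IAO basis, at B3LYP-D3(BJ)/def2-SVP. The two members are about the same in the mean share of their change in bond order that the two forming and breaking bonds have made, the charge on C3, the charge on C8, the charge on C1, the charge on C4 and the synchronicity, all at the transition state.

Where does the saddle point stand on the path? The transition state is central in both members.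

I move on to the end of the step and set each product against its reactant. The reaction energy in electronic energy between the separate, relaxed molecules of the two sides at ωB97M-V/def2-TZVP//B3LYP-D3(BJ)/def2-SVP in the gas phase for the phenoxy member, -2.2 kcal/mol, and that for the ethoxy member, -1.4 kcal/mol, are about the same.

One thing remains, the barriers at the method that gave the geometries. The barrier in electronic energy above the reactant at its lowest located minimum at B3LYP-D3(BJ)/def2-SVP in the gas phase for the phenoxy member, 31.3 kcal/mol, and that for the ethoxy member, 32.1 kcal/mol, are about the same.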